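`C[C:2]1=[N+:8]([O-:9])CCC1.C/[CH:1]=[CH:5]/[N+](=O)[O-]`

Which bonds have to be made? C2-C1 and O9-C5, as the drawn reaction demands: `C[C:2]1=[N+:8]([O-:9])CCC1.C/[CH:1]=[CH:5]/[N+](=O)[O-]>>C[C@:2]12CCC[N:8]1[O:9][C@@H:5]([N+](=O)[O-])[C@@H:1]2C`. As drawn, from left to right, this step is a 1,3-dipolar cycloaddition of a nitrone to an alkene.

Take nothing on trust; read the atoms. The nitrone `C[C:2]1=[N+:8]([O-:9])CCC1` is a five-membered ring in which C2 carries a methyl group and a double bond to N8. N8 bears the positive formal charge, and O9, attached to N8, bears the negative one. The alkene `C/[CH:1]=[CH:5]/[N+](=O)[O-]` has a methyl group on C1 and a nitro group on C5. So C2 is to be joined to C1, and O9 to C5. C2-N8 drops to a single bond, and C1-C5 drops to a single bond.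

Now check the other side. The product `C[C@H:1]1[C@H:5]([N+](=O)[O-])[O:9][N:8]2CCC[C@:2]12C` holds two five-membered rings that share C2-N8. The new ring runs from C2 through C1, C5, O9 and N8 back to C2. The other ring is the one the nitrone brought, with its three methylene groups. The nitro group is still on C5, and the methyl groups are still on C1 and C2. The drawing shows no formal charge on N8 or O9 in the product. At the transition state the reacting atoms form a ring of five atoms, and the arrangement is endo, with the nitro group as the reference group.

Before any height is asked for, the terms need fixing. Here energies are given in electronic energy at B3LYP-D3(BJ)/def2-SVP in the gas phase and a barrier is counted from the complex of the two partners, unless something else is named. Likewise, by bond order is meant the Wiberg bond order in the IAO basis, by charge the IAO charge.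

Where on the path does the transition state lie? The transition state lies at 51% of the stretch of the path in which the bonds change. What separates C2 from C1 and O9 from C5 at that spot, and how high does it stand? 51% of the way along the stretch of the path in which the bonds change, the electronic energy at B3LYP-D3(BJ)/def2-SVP in the gas phase lies 17.5 kcal/mol above the complex of the two partners; C2-C1 measures 2.02 Å (bond order 0.51), O9-C5 measures 2.12 Å (0.33).

The height of the climb comes out as a 17.5 kcal/mol barrier above the complex of the two partners, in electronic energy at B3LYP-D3(BJ)/def2-SVP in the gas phase. Right beside it stands a 21.0 kcal/mol barrier above the complex of the two partners, in electronic energy at ωB97M-V/def2-TZVP//B3LYP-D3(BJ)/def2-SVP in the gas phase.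

Does the transition state count as early or late once the bond orders are the measure? The two forming bonds have made 42% of their change in bond order at the transition state, on average: by that measure (under 40% early, over 60% late) it is central; where it lies on the way, in per cent of the stretch, is another measure. The path has a single stage.

And C2-C1 and O9-C5, do they change together or one after the other? Along the path O9-C5 lags behind C2-C1. At what point of the stretch is each of them half changed? C2-C1 is half changed at 49% of the stretch of the path in which the bonds change, and O9-C5 is half changed at 68% of that stretch.

What of C2-C1 and O9-C5 near the close of that stretch, with the summit passed? 98% of the way along the stretch of the path in which the bonds change, the electronic energy at B3LYP-D3(BJ)/def2-SVP in the gas phase lies 7.4 kcal/mol below the complex of the two partners; C2-C1 measures 1.60 Å (bond order 0.92), O9-C5 measures 1.48 Å (0.92). The path goes on beyond the point at 98% of that stretch: the energy there is still 6.7 kcal/mol above the minimum at the product end of the path. The calculation gives a -14.1 kcal/mol reaction energy between the minima at the two ends of the path, in electronic energy at B3LYP-D3(BJ)/def2-SVP in the gas phase.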